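Methyl groups and one cyanoacetyl group sit on or next to the reacting atoms, and they are what this drawing shows at once: `C/[N:7]=[N+:4](\C)[N-:2]C(=O)CC#N.C[C:8]#[CH:3]>>C[N:7]1[N:4](C)[N:2](C(=O)CC#N)[CH:3]=[C:8]1C`. As drawn, from left to right, this step is a 1,3-dipolar cycloaddition of an azimine to an alkyne.

The azimine `C/[N:7]=[N+:4](\C)[N-:2]C(=O)CC#N` has a chain of three nitrogens, N7, N4 and N2. N7 bears a methyl group and is joined to N4 by a double bond. N4 carries the formal positive charge and a methyl group of its own. N2 carries the formal negative charge and the cyanoacetyl group: a carbonyl carbon bound to N2, then a methylene carbon, then the cyano group. The alkyne `[CH:3]#[C:8]C` is propyne. Its triple bond runs between C8, which bears a methyl group, and C3, the terminal carbon, which bears a hydrogen.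

The two ends of the nitrogen chain meet the two ends of the triple bond. N7-C8 forms, and N2-C3 forms: two new bonds, each from a nitrogen to a carbon. N7-N4 drops to a single bond. The triple bond C8-C3 ends up as a double bond. N4 and N2 are joined by a single line on both sides of the drawing. What is new in the product `C[C:8]1=[CH:3][N:2](C(=O)CC#N)[N:4](C)[N:7]1C` is a five-membered ring of three nitrogens and two carbons, drawn with no formal charges. N7 now bears C8 beside its methyl group, and N2 bears C3 beside its cyanoacetyl group.

Counted from the separated molecules: electronic energies, gas phase, geometries from B3LYP-D3(BJ)/def2-SVP throughout. Between B3LYP-D3(BJ)/def2-SVP and ωB97M-V/def2-TZVP this step's barrier moves by +5.6 kcal/mol: from 7.9 kcal/mol to 13.5 kcal/mol. Among the 255 steps of its class computed alike the median move is +6.0 kcal/mol; between +3.8 kcal/mol and +7.3 kcal/mol lie eight of ten: this step lies inside that span. In eight of ten or more of these steps the class's median, added to the barrier at B3LYP-D3(BJ)/def2-SVP, gave the barrier at ωB97M-V/def2-TZVP to within 2.2 kcal/mol: on a next step of the class computed alike allow for that much. This step's own sum, 13.9 kcal/mol, misses its barrier at ωB97M-V/def2-TZVP by 0.4 kcal/mol: within the allowance.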